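Look at the groups around the reacting atoms in `C/[N:7]=[C:4](\C)[O:3][C:8](=O)c1cccc(Cl)c1>>C[N:7]([C:4](C)=[O:3])[C:8](=O)c1cccc(Cl)c1`. On the left, C4 carries a methyl group and O3, and it is doubly bonded to N7, which carries a methyl group of its own. O3 also holds C8, the carbonyl carbon of a benzoyl group with a chlorine atom meta on the ring. So on the left the acyl group is bonded to O3, and on the right it is bonded to N7. Reading across the arrow, N7-C8 forms and O3-C8 breaks, while C4-O3 rises to a double bond and C4-N7 drops to a single bond. As drawn, from left to right, this step is a Mumm rearrangement.

The saddle point and the minima on both sides were optimised at B3LYP-D3(BJ)/def2-SVP, and every other level here is a single point on those geometries. How high is the barrier for this shift of the acyl group? How far does the number differ when the energy is taken at another level on the same structures? And what is the reaction energy at each of them?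

For the energies, unless something else is named, an energy here is an electronic energy at B3LYP-D3(BJ)/def2-SVP in the gas phase, and a barrier is counted from the reactant at its lowest located minimum. The shifts come before the barriers themselves.

The first single point is the place to begin. In electronic energy in the gas phase, the change from B3LYP-D3(BJ)/def2-SVP to B3LYP/6-31G(d)//B3LYP-D3(BJ)/def2-SVP raises the barrier, counted from the reactant at its lowest located minimum, by 1.4 kcal/mol. A second single point uses the same structures. In electronic energy in the gas phase, the change from B3LYP-D3(BJ)/def2-SVP to B3LYP-D3(BJ)/def2-TZVP//B3LYP-D3(BJ)/def2-SVP moves the barrier, counted from the reactant at its lowest located minimum, by 0.1 kcal/mol, which counts as about the same. A third comes next on those structures. In electronic energy in the gas phase, the change from B3LYP-D3(BJ)/def2-SVP to PBE0-D3(BJ)/def2-SVP//B3LYP-D3(BJ)/def2-SVP lowers the barrier, counted from the reactant at its lowest located minimum, by 1.3 kcal/mol. The fourth stays on them too. In electronic energy in the gas phase, the change from B3LYP-D3(BJ)/def2-SVP to PBE0-D3(BJ)/def2-TZVP//B3LYP-D3(BJ)/def2-SVP lowers the barrier, counted from the reactant at its lowest located minimum, by 1.4 kcal/mol. The fifth closes the set. In electronic energy in the gas phase, the change from B3LYP-D3(BJ)/def2-SVP to ωB97M-V/def2-TZVP//B3LYP-D3(BJ)/def2-SVP moves the barrier, counted from the reactant at its lowest located minimum, by 0.9 kcal/mol, which counts as about the same.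

What, then, is the barrier itself at each of these, taken in the same order? The barrier in electronic energy above the reactant at its lowest located minimum in the gas phase, always with the saddle point and the minima on both sides as optimised at B3LYP-D3(BJ)/def2-SVP, comes to 20.8 kcal/mol at B3LYP-D3(BJ)/def2-SVP, 22.1 kcal/mol at B3LYP/6-31G(d), 20.6 kcal/mol at B3LYP-D3(BJ)/def2-TZVP, 19.5 kcal/mol at PBE0-D3(BJ)/def2-SVP, 19.3 kcal/mol at PBE0-D3(BJ)/def2-TZVP and 21.6 kcal/mol at ωB97M-V/def2-TZVP.

Now the other end of the step, the product set against the reactant, in the same order again. The calculation starts from a reaction energy of -15.9 kcal/mol in electronic energy between the separate, relaxed molecules of the two sides at B3LYP-D3(BJ)/def2-SVP in the gas phase. Beside it stands a reaction energy of -11.9 kcal/mol in electronic energy between the separate, relaxed molecules of the two sides at B3LYP/6-31G(d)//B3LYP-D3(BJ)/def2-SVP in the gas phase. Next comes a reaction energy of -14.5 kcal/mol in electronic energy between the separate, relaxed molecules of the two sides at B3LYP-D3(BJ)/def2-TZVP//B3LYP-D3(BJ)/def2-SVP in the gas phase. Then there is a reaction energy of -16.8 kcal/mol in electronic energy between the separate, relaxed molecules of the two sides at PBE0-D3(BJ)/def2-SVP//B3LYP-D3(BJ)/def2-SVP in the gas phase. After that stands a reaction energy of -15.1 kcal/mol in electronic energy between the separate, relaxed molecules of the two sides at PBE0-D3(BJ)/def2-TZVP//B3LYP-D3(BJ)/def2-SVP in the gas phase. The set closes with a reaction energy of -14.3 kcal/mol in electronic energy between the separate, relaxed molecules of the two sides at ωB97M-V/def2-TZVP//B3LYP-D3(BJ)/def2-SVP in the gas phase.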